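`C[SiH:6](C)[C:9](C1OCCO1)=[O:2]`

Si6-O2 has to form and Si6-C9 has to break in the step `C[SiH:6](C)[C:9](C1OCCO1)=[O:2]>>C[SiH:6](C)[O:2][C:9]C1OCCO1`. The step drawn here, read from left to right, is a 1,2-shift of silicon from carbon to oxygen in an acylsilane.

Read the two sides of the arrow atom by atom. On the left, Si6 carries two methyl groups, one hydrogen and C9, and C9 carries Si6, the doubly bonded O2 and a carbon of the ring. The ring in the drawing has five members, two of them oxygen atoms, and it is drawn alike on both sides. On the right, Si6 carries the same two methyl groups and the same hydrogen, and its fourth bond runs to O2. Si6 thus has four bonds on each side of the arrow. O2 has one neighbour on the left and two on the right, where it stands between Si6 and C9. C9-O2 drops to a single bond in the drawing. C9 has three neighbours on the left and two on the right, O2 and the ring carbon. No other atom changes its neighbours, and no formal charge is drawn on either side.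

What the drawing leaves open is the way between its two sides. Unless something else is named, an energy here is an electronic energy at B3LYP-D3(BJ)/def2-SVP in the gas phase, and a barrier is counted from the minimum at the reactant end of the path. The bond orders are of Wiberg's kind, in the IAO basis.

Si6 has two partners to read along the way, O2 and C9. At 3% of the stretch of the path in which the bonds change the electronic energy at B3LYP-D3(BJ)/def2-SVP in the gas phase is 31.6 kcal/mol above the minimum at the reactant end of the path, with Si6-O2 at 2.18 Å (bond order 0.13), Si6-C9 at 1.94 Å (0.79).

Which place on the path, counted through the stretch in which these bonds change, holds the transition state? The transition state lies at 33% of the stretch of the path in which the bonds change.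

How high does the transition state stand above the reactant end? The calculation gives the path a barrier in electronic energy above the minimum at the reactant end of the path at B3LYP-D3(BJ)/def2-SVP in the gas phase that comes to 40.7 kcal/mol. Beside it stands a barrier in electronic energy above the minimum at the reactant end of the path at ωB97M-V/def2-TZVP//B3LYP-D3(BJ)/def2-SVP in the gas phase that comes to 33.2 kcal/mol.

How far have the bond changes come at the transition state? Judged by how far the bond changes have come at the transition state, 52% on average (under 40% early, over 60% late), the transition state is central; the per cent of the stretch says where it lies on the way, which is another measure. The path runs in one stage.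

How do Si6, O2 and C9 stand on the far side of the transition state? At 74% of the stretch of the path in which the bonds change the electronic energy at B3LYP-D3(BJ)/def2-SVP in the gas phase is 37.1 kcal/mol above the minimum at the reactant end of the path, with Si6-O2 at 1.77 Å (bond order 0.59), Si6-C9 at 2.36 Å (0.15).

The point at 74% of that stretch is not the path's end: its energy stands 3.4 kcal/mol above the minimum at the product end of the path. In the calculation the step has a 33.7 kcal/mol reaction energy in electronic energy between the minima at the two ends of the path at B3LYP-D3(BJ)/def2-SVP in the gas phase. With the geometries unchanged, a better level, ωB97M-V/def2-TZVP, gives this step a reaction energy of +26.7 kcal/mol.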